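Begin at the reactant end of the path, before any bond has started to change. What do you have in front of you? The step as drawn, with its reacting atoms labelled: `CO[C:9]1=[C:5]([Si](C)(C)C)[CH2:1][C:7](=O)[O:3][CH2:4]1>>CO[C:9]([C:5]([Si](C)(C)C)=[CH2:1])=[CH2:4].O=[C:7]=[O:3]`. The step drawn here, read from left to right, is a retro-hetero-Diels-Alder loss of carbon dioxide from a 3,6-dihydro-2-pyranone to a diene.

Take the left side. The reactant is one six-membered ring with a single oxygen in it. Walk round it, starting at that ring oxygen. O3 is bonded to C7, the carbonyl carbon of a ring ester, and C7 carries a carbonyl oxygen that bears no label. C7 is bonded to C1, a methylene carbon with two hydrogens. C1 is bonded to C5, and C5 is joined to C9 by the one carbon-carbon double bond of the ring. C9 is bonded to C4, a second methylene carbon, and C4 is bonded to O3, which brings you back to where you started.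

What do the reacting atoms bear? C5 carries a trimethylsilyl group. C9 carries a methoxy group. These two groups stand on the two ends of the ring double bond. The methylene carbon C1 has the silyl-bearing C5 as its neighbour, and the methylene carbon C4 has the methoxy-bearing C9 as its neighbour. C1 and C4 bear hydrogens and no other group, and O3 bears nothing beyond its two ring bonds.

Which bonds have to change? Two bonds break: C1-C7 and C4-O3. Each of them has one end in the unit of C7 and O3, and that unit leaves the ring. No new bond forms between atoms that were apart in the reactant. C1-C5 rises to a double bond. C9-C4 rises to a double bond. O3-C7 rises to a double bond. C5-C9 drops to a single bond.

What stands on the right side? C1, C5, C9 and C4 make up an open chain, with a double bond at each end and a single bond in the middle. The trimethylsilyl group is still on C5 and the methoxy group still on C9, now the two inner carbons of the diene, and C1 and C4 are its two methylene ends. The other product is carbon dioxide: C7 with O3 and the unlabelled oxygen.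

Energies are electronic, at B3LYP-D3(BJ)/def2-SVP in the gas phase, counted from the minimum at the reactant end of the path; how far a bond has come means the share made of its change in Wiberg bond order between the path's two ends. 38.3 kcal/mol up to the saddle point, -5.8 kcal/mol from end to end of the path. At the saddle point C1-C7 measures 1.70 Å (bond order 0.69) and C4-O3 measures 2.17 Å (bond order 0.31). The 409 steps of its class, computed alike, have a median of 53% for how far the two breaking bonds have come at the saddle point, and eight of ten lie between 50% and 56%; here it is 48% on the mean: this step lies under the lower end of that span. Halved at the median of their reaction energies, -0.4 kcal/mol, these steps show a median of 53% at the saddle points of the half with the lower reaction energies and of 54% in the other half: within a point of each other: in this class the two halves do not part; this step is of the half with the lower reaction energies. Beside two other classes computed alike, from the most downhill on, each with its median reaction energy and the median of how far the bonds have come at its saddle points: 165 steps of the kind a Curtius rearrangement: -47.7 kcal/mol, 35%; 43 steps of the kind a 4 pi electrocyclic ring closure of a pentadienyl cation: -19.5 kcal/mol, 29%; this step's own class, 409 steps: -0.4 kcal/mol, 53%. In 0 of every 100 steps of this step's class the bond that stands in C1-C7's place is further along at the saddle point than the one in C4-O3's, in 100 the other way round; in 0 the two are level or no call can be made; in this step C4-O3 is the further along. A next step of this step's class has 3 points to allow for around the class's median: eight of ten or more of its steps keep within that. At the more reliable ωB97M-V/def2-TZVP the median reaction energy for the Curtius rearrangement would be about -56 kcal/mol in place of -47.7 kcal/mol.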